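`C[C:5](=[CH2:3])[O:1][CH2:9]/[CH:2]=[CH:8]/C(N)=O`

Six atoms carry all the change in this rearrangement: O1, C5, C3, C8, C2 and C9, which at the saddle point form a ring of six atoms in a boat shape, with the amide carbonyl group s-cis to the reacting C2-C8 double bond. The reactant `C[C:5](=[CH2:3])[O:1][CH2:9]/[CH:2]=[CH:8]/C(N)=O` is an open chain. O1 links the vinyl carbon C5, which bears a methyl group and the methylene end C3, to the allylic methylene C9; beyond C9 come C2 and C8, and C8 bears the primary amide group. In the product `C[C:5]([CH2:3][C@@H:8](C(N)=O)[CH:2]=[CH2:9])=[O:1]` the chain has been re-joined at its other ends. C3-C8 forms and O1-C9 breaks. Around them the drawn bonds shift by one place: C5-O1 rises to a double bond, giving a methyl ketone, and C9-C2 rises to a double bond, giving a terminal vinyl group, while C3-C5 drops to a single bond and C2-C8 drops to a single bond. C8 becomes a stereocentre that holds the amide group, the vinyl group and the new link to C3.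

The saddle point and the minima on both sides were optimised at B3LYP-D3(BJ)/def2-SVP in the gas phase; each other level enters as a single point on those structures. How high is the barrier at the geometry's own level, and what does each further level make of the same step? On conventions, energies are given in electronic energy at B3LYP-D3(BJ)/def2-SVP in the gas phase, unless something else is named, and a barrier is counted from the reactant at its lowest located minimum. For the geometry's own level the calculation finds a barrier of 28.5 kcal/mol in electronic energy above the reactant at its lowest located minimum at B3LYP-D3(BJ)/def2-SVP in the gas phase. The step as a whole comes with a reaction energy of -20.6 kcal/mol in electronic energy between the separate, relaxed molecules of the two sides at B3LYP-D3(BJ)/def2-SVP in the gas phase.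

Next stands the level that keeps the basis set of the geometry. Here the climb comes out as a barrier of 36.0 kcal/mol in electronic energy above the reactant at its lowest located minimum at ωB97X-D/def2-SVP//B3LYP-D3(BJ)/def2-SVP in the gas phase. As for the shift, going from B3LYP-D3(BJ)/def2-SVP to ωB97X-D/def2-SVP//B3LYP-D3(BJ)/def2-SVP, in electronic energy in the gas phase, raises the barrier, counted from the reactant at its lowest located minimum, by 7.5 kcal/mol. The two sides are separated by a reaction energy of -22.5 kcal/mol in electronic energy between the separate, relaxed molecules of the two sides at ωB97X-D/def2-SVP//B3LYP-D3(BJ)/def2-SVP in the gas phase.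

The remaining level yields a barrier of 34.5 kcal/mol in electronic energy above the reactant at its lowest located minimum at ωB97X-D/6-311+G(d,p)//B3LYP-D3(BJ)/def2-SVP in the gas phase. Its companion value is a reaction energy of -22.3 kcal/mol in electronic energy between the separate, relaxed molecules of the two sides at ωB97X-D/6-311+G(d,p)//B3LYP-D3(BJ)/def2-SVP in the gas phase. Set against the geometry's own level, going from B3LYP-D3(BJ)/def2-SVP to ωB97X-D/6-311+G(d,p)//B3LYP-D3(BJ)/def2-SVP, in electronic energy in the gas phase, raises the barrier, counted from the reactant at its lowest located minimum, by 6.1 kcal/mol.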